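Look first at what sits on the reacting atoms in `C=[C:9]([N:8]=[C:4](N)N)[O:3]N`. C9 carries a terminal methylene group, the oxygen O3 and the nitrogen N8. O3 in turn bears an amino group. N8 is doubly bonded to C4, and C4 holds two amino groups. Now look at the product, `C=[C:9]=[N:8][C:4](N)(N)[O:3]N`. Which bonds must change? C4-O3 forms and C9-O3 breaks, so the aminooxy group moves from one carbon to the other across N8. In the drawing C4-N8 drops to a single bond and C9-N8 rises to a double bond. The reacting atoms C9, N8, C4 and O3 close a ring of four atoms at the transition state.

What would you expect from the structures alone? A forecaster who saw no number reasoned as follows. The forecaster thought that the two amino groups polarize C4, so that a lone pair on O3 could attack it while the bond to C9 is still strong. It therefore expected the new bond to run in front of the cleavage. The forecaster argued that the product gives up the conjugation of the reactant, and it expected a climb in energy from reactant to product. From that it inferred that the transition state should lie late. The forecaster judged that a four-membered ring should cost a lot of energy, but it thought that the lone pair and the polarized carbon would soften the cost. It also expected a single passage with no intermediate.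

Now walk along the path with me. Two conventions come in here. For the energies, what follows is electronic energy at B3LYP-D3(BJ)/def2-SVP in the gas phase wherever nothing else is named, with each barrier counted from the minimum at the reactant end of the path. For the bonds, by bond order is meant the Wiberg bond order in the IAO basis, by charge the IAO charge.

Where is the top, and how do the two bonds to O3 stand there? The calculation gives the following for the molecule at its summit: 44% into the stretch of the path in which the bonds change, the electronic energy at B3LYP-D3(BJ)/def2-SVP in the gas phase stands at 48.8 kcal/mol above the minimum at the reactant end of the path; C4-O3 is 1.98 Å long (bond order 0.35), C9-O3 is 2.00 Å long (0.32). Read the two lengths and the two bond orders side by side for yourself. On the location of the summit: the blind forecast that the transition state would be late does not hold: judged by how far the bond changes have come, the transition state is central. On the sequence of the two bonds to oxygen: the forecast that C4-O3 would change before C9-O3 along the path does not hold: along the path C4-O3 lags behind C9-O3.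

How high is the climb? The calculation gives a 48.8 kcal/mol barrier in electronic energy above the minimum at the reactant end of the path at B3LYP-D3(BJ)/def2-SVP in the gas phase. Single points on the same geometries give a 49.4 kcal/mol barrier in electronic energy above the minimum at the reactant end of the path at ωB97M-V/def2-TZVP//B3LYP-D3(BJ)/def2-SVP in the gas phase. On the height: the blind forecast of 38.0 kcal/mol for the barrier in electronic energy above the minimum at the reactant end of the path at B3LYP-D3(BJ)/def2-SVP in the gas phase lies 10.8 kcal/mol under the calculated value.

What is left to look at beyond the summit? Keep your eye on O3 and ask where it ends up between its two carbons. Close to the product end, 98% into the stretch of the path in which the bonds change, the electronic energy at B3LYP-D3(BJ)/def2-SVP in the gas phase stands at 32.1 kcal/mol above the minimum at the reactant end of the path; C4-O3 is 1.51 Å long (bond order 0.81), C9-O3 is 2.47 Å long (0.01). And is there any stop on the way? On the shape of the path: the blind forecast that the path would run in one stage holds: the path runs in one stage.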